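The cyclopropyl member: `C/[CH:1]=[CH:9]/[CH2:3][O:7]/[CH:2]=[CH:4]/C1CC1>>C[C@H:1]([CH:9]=[CH2:3])[C@@H:4](C1CC1)[CH:2]=[O:7]`

The 3-furyl member: `C/[CH:1]=[CH:9]/[CH2:3][O:7]/[CH:2]=[CH:4]/c1ccoc1>>C[C@@H:1]([CH:9]=[CH2:3])[C@H:4](c1ccoc1)[CH:2]=[O:7]`

Taken from left to right as drawn, the one reaction is a Claisen-type [3,3]-sigmatropic rearrangement of an allyl vinyl or allyl aryl ether, sulfide or amine and so is the other.

The single change between the two reactions is the group on C4: the cyclopropyl member carries a three-membered carbon ring there, and the 3-furyl member carries a five-membered ring with one oxygen atom, attached through a ring carbon that has no bond to that oxygen. The left-hand side of each reaction is an open-chain ether, in which O7 links the chain C3, C9, C1, with a methyl group on C1, to the chain C2, C4. The right-hand side is an open-chain aldehyde, with C2 as its carbonyl carbon and O7 as its carbonyl oxygen, and with C3 as the methylene end of a terminal vinyl group. The right-hand side has the new bond C4-C1, and the bond O7-C3 is gone. C2-O7 rises to a double bond, and so does C3-C9. C4-C2 drops to a single bond, as does C9-C1. The changed group therefore sits directly on an atom whose bonds change, on both sides: on the left-hand side C4 is an alkene carbon, and on the right-hand side C4 is a saturated carbon bonded to C1, C2, the group and one hydrogen.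

Reaction energies are ranked with their signs, the more negative being the lower, and not ranked at 1.0 kcal/mol or less apart; for both members the reaction energy is taken between the reactant and the product, each at its lowest located minimum, right-hand side less left-hand side; reactants and products keep the structures optimised at B3LYP-D3(BJ)/def2-SVP, at whichever level their energy is computed; what is compared throughout is the electronic reaction energy in the gas phase.

At B3LYP/def2-SVP the reaction energy of the cyclopropyl member is -10.0 kcal/mol and that of the 3-furyl member -5.6 kcal/mol; the cyclopropyl member's reaction energy is the lower of the two, by 4.4 kcal/mol.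

The cyclopropyl member's reaction energy at B3LYP-D3(BJ)/def2-SVP amounts to -13.4 kcal/mol, the 3-furyl member's to -10.6 kcal/mol; the difference comes to 2.8 kcal/mol, and the lower value belongs to the cyclopropyl member.

The difference, the 3-furyl member's reaction energy less the cyclopropyl member's, is what a formal exchange would cost or give: the 3-furyl member's reaction forwards together with the cyclopropyl member's backwards.

The step from B3LYP/def2-SVP to B3LYP-D3(BJ)/def2-SVP changes the reaction energy of the cyclopropyl member by -3.4 kcal/mol and that of the 3-furyl member by -5.0 kcal/mol; the difference reads +4.4 kcal/mol at B3LYP/def2-SVP and +2.8 kcal/mol at B3LYP-D3(BJ)/def2-SVP and so changes by 1.6 kcal/mol.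

From 1,517 reactions of this class 1,479 pairs were formed and counted: a reaction energy shifts by 1.5 kcal/mol in the median, a difference by 0.7 kcal/mol (sizes only); eight in ten differences change by 1.5 kcal/mol at most; 1,088 pairs can be ranked at B3LYP/def2-SVP, and at B3LYP-D3(BJ)/def2-SVP the ranking is unchanged in 931, reversed in 5 and lost, as too close, in 152; this pair was itself counted.

On a further pair from this class, the difference at B3LYP/def2-SVP is kept as the estimate at B3LYP-D3(BJ)/def2-SVP, with 1.5 kcal/mol either way covering eight cases out of ten; the ranking is kept in 931 of 1,088 ranked pairs; one reaction energy alone shifts by 1.5 kcal/mol in the median, at least double the 0.7 kcal/mol of a difference; agreement between the two settings is counted; the accuracy of either level is a separate matter.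

This pair's own difference changes by 1.6 kcal/mol between the two settings, outside the rule's 1.5 kcal/mol; the cyclopropyl member stays the lower member, at B3LYP/def2-SVP and at B3LYP-D3(BJ)/def2-SVP.

How often such an estimate holds was counted on some computed cases of the class; for further cases it may hold less often.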